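Let us put the step on the board and read it before we say anything about energies: `[CH3:4][OH:6].c1cc(C[CH:7]=[O:9])ccn1>>[CH2:4]=[O:6].c1cc(C[CH2:7][OH:9])ccn1`. On the left stand two molecules. In the small one, C4 carries O6 and three hydrogens, one of which is H4, and O6 carries H6. In the other one, C7 carries one hydrogen, the carbonyl oxygen O9 and a methylene group. That methylene group joins a ring of six atoms with one nitrogen, at the carbon opposite the nitrogen. The ring and the methylene group stand unchanged on the right.

Now we mark what changes. H4-C4 breaks and H4-C7 forms. O6-H6 breaks and H6-O9 forms. C4-O6 rises to a double bond, and C7-O9 drops to a single bond. As drawn, from left to right, this step is an uncatalysed transfer of two hydrogens from an alcohol to a carbonyl group.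

The saddle point and the minima on both sides come from an optimisation at B3LYP-D3(BJ)/def2-SVP in gas phase, and every other level here is a single point on those structures. We have three questions for the board. How high is the saddle point at the level of the optimisation? How far does that number differ at the other levels? And what separates the two sides of the step?

We need a convention before any number: unless something else is named, an energy here is an electronic energy at B3LYP-D3(BJ)/def2-SVP in the gas phase, and a barrier is counted from the separated molecules.

We take the shifts before the barriers themselves, and we begin with a change of basis set alone. Going from B3LYP-D3(BJ)/def2-SVP to B3LYP-D3(BJ)/6-31G(d)//B3LYP-D3(BJ)/def2-SVP, in electronic energy in the gas phase, raises the barrier, counted from the separated molecules, by 3.5 kcal/mol. Now we keep that basis set and change the functional. Going from B3LYP-D3(BJ)/def2-SVP to M06-2X/6-31G(d)//B3LYP-D3(BJ)/def2-SVP, in electronic energy in the gas phase, raises the barrier, counted from the separated molecules, by 6.4 kcal/mol. The next level pairs that second functional with a third basis set. Going from B3LYP-D3(BJ)/def2-SVP to M06-2X/6-311+G(d,p)//B3LYP-D3(BJ)/def2-SVP, in electronic energy in the gas phase, raises the barrier, counted from the separated molecules, by 7.9 kcal/mol. Last comes a third functional on the basis set of the optimisation. Going from B3LYP-D3(BJ)/def2-SVP to PBE0-D3(BJ)/def2-SVP//B3LYP-D3(BJ)/def2-SVP, in electronic energy in the gas phase, lowers the barrier, counted from the separated molecules, by 2.3 kcal/mol.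

Now the barriers, in the same order. We write a barrier of 20.9 kcal/mol in electronic energy above the separated molecules at B3LYP-D3(BJ)/def2-SVP in the gas phase at the top of the board. Under it comes a barrier of 24.4 kcal/mol in electronic energy above the separated molecules at B3LYP-D3(BJ)/6-31G(d)//B3LYP-D3(BJ)/def2-SVP in the gas phase. The third line carries a barrier of 27.3 kcal/mol in electronic energy above the separated molecules at M06-2X/6-31G(d)//B3LYP-D3(BJ)/def2-SVP in the gas phase. The fourth line carries a barrier of 28.8 kcal/mol in electronic energy above the separated molecules at M06-2X/6-311+G(d,p)//B3LYP-D3(BJ)/def2-SVP in the gas phase. The last line carries a barrier of 18.6 kcal/mol in electronic energy above the separated molecules at PBE0-D3(BJ)/def2-SVP//B3LYP-D3(BJ)/def2-SVP in the gas phase.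

That leaves the two sides of the step, and we start a fresh column for them. The calculation gives a reaction energy in electronic energy between the separate, relaxed molecules of the two sides at B3LYP-D3(BJ)/def2-SVP in the gas phase that comes to 2.2 kcal/mol. Under it we write a reaction energy in electronic energy between the separate, relaxed molecules of the two sides at B3LYP-D3(BJ)/6-31G(d)//B3LYP-D3(BJ)/def2-SVP in the gas phase that comes to 2.8 kcal/mol. The third line carries a reaction energy in electronic energy between the separate, relaxed molecules of the two sides at M06-2X/6-31G(d)//B3LYP-D3(BJ)/def2-SVP in the gas phase that comes to 2.2 kcal/mol. The fourth line carries a reaction energy in electronic energy between the separate, relaxed molecules of the two sides at M06-2X/6-311+G(d,p)//B3LYP-D3(BJ)/def2-SVP in the gas phase that comes to 2.7 kcal/mol. The column closes with a reaction energy in electronic energy between the separate, relaxed molecules of the two sides at PBE0-D3(BJ)/def2-SVP//B3LYP-D3(BJ)/def2-SVP in the gas phase that comes to 2.4 kcal/mol.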